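The reactant `C[C@@H:8]1[CH2:3][C@H:9](C)[C:7]1=O` is a four-membered ring of C9, C7, C8 and C3. C7 is the carbonyl carbon and carries the oxygen. Its two ring neighbours, C9 and C8, each bear one methyl group and one hydrogen. C3 is an unsubstituted methylene group that joins C9 to C8 on the side of the ring opposite the carbonyl group. The products are `[CH2:3]=[CH:8]C`, built from C8 and C3, and `C[CH:9]=[C:7]=O`, built from C9, C7 and the oxygen. Two opposite ring bonds must therefore go: C8-C7 breaks and C9-C3 breaks. The two ring bonds that remain change as well: C8-C3 rises to a double bond in the alkene, and C9-C7 rises to a double bond in the ketene. No atom is transferred, and the reacting atoms form a ring of four atoms at the transition state.

From the structures alone, the forecaster reasoned by running the addition of a ketene to an alkene backwards. It reasoned that in the addition the central ketene carbon would attach to the alkene at the start and that the other bond would close afterwards. The bond remote from the carbonyl group was therefore expected to give way ahead of the bond at the carbonyl carbon. The forecaster pictured C9 taking on enolate-like character next to the carbonyl group while the carbonyl carbon would still hold its bond to the alkene part. The forecaster inferred that one bond would be almost gone while the other would only be stretched, so the path should run in two stages over a single transition state. The forecaster argued that breaking two carbon-carbon single bonds to give a cumulated product would be costly, and it expected release of the small ring and the two methyl groups to ease the cost only in part. The forecaster judged that the overall energy demand of the reaction should place the transition state near the middle of the bond changes.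

Two conventions come ahead of the path: energies are given in electronic energy at B3LYP-D3(BJ)/def2-SVP in the gas phase, unless something else is named, and a barrier is counted from the minimum at the reactant end of the path. In addition, charges are IAO charges and bond orders are Wiberg bond orders in the IAO basis.

The place to look at the start of the stretch is the pair of breaking ring bonds: at 2% of the stretch of the path in which the bonds change the electronic energy at B3LYP-D3(BJ)/def2-SVP in the gas phase is 23.0 kcal/mol above the minimum at the reactant end of the path, with C8-C7 at 1.51 Å (bond order 0.94), C9-C3 at 1.77 Å (0.87). The next thing to look at is how the same two bonds stand beyond the top of the profile: at 74% of that stretch the energy is 47.6 kcal/mol, with C8-C7 at 2.00 Å (bond order 0.32), C9-C3 at 2.62 Å (0.12).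

Where does the top itself lie? The calculation finds that the transition state lies at 62% of the stretch of the path in which the bonds change. On its position, the blind forecast that the transition state would be central holds: judged by how far the bond changes have come, the transition state is central. Do the two bonds break one after the other? On the sequence, the forecast that C9-C3 would change before C8-C7 along the path holds: along the path C8-C7 lags behind C9-C3. On the shape of the path, the forecast that the path would run in two stages does not hold: the path has a single stage.

How high is the climb? The calculation gives a 50.1 kcal/mol barrier in electronic energy above the minimum at the reactant end of the path at B3LYP-D3(BJ)/def2-SVP in the gas phase. Single-point energies on the same geometries give a 54.8 kcal/mol barrier in electronic energy above the minimum at the reactant end of the path at ωB97M-V/def2-TZVP//B3LYP-D3(BJ)/def2-SVP in the gas phase. On the height, the blind forecast of 52.0 kcal/mol for the barrier in electronic energy above the minimum at the reactant end of the path at B3LYP-D3(BJ)/def2-SVP in the gas phase came out 1.9 kcal/mol too high, which counts as a hit.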